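`CC[N:5]=[N+:3]=[N-:2].COC(=O)OC[C:1]#[CH:4]>>CC[n:5]1[n:3][n:2][c:1](COC(=O)OC)[cH:4]1`

`CC[N:5]=[N+:3]=[N-:2].COC(=O)CC[C:1]#[CH:4]>>CC[n:5]1[n:3][n:2][c:1](CCC(=O)OC)[cH:4]1`

As drawn, from left to right, either reaction is a 1,3-dipolar cycloaddition of an azide to an alkyne.

Same in both: the azide is ethyl azide, with the ethyl group on N5, then N3 in the middle of the three nitrogens and N2 at the end. The alkyne is terminal in both, with C4 carrying the hydrogen and C1 carrying a methylene group. Two bonds form, N5-C4 and N2-C1, and the drawing has no bond breaking. C4-C1, the triple bond of the alkyne, stays as a ring bond in the product, and N3-N2 stays in the ring as well.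

What differs is what hangs on that methylene. The methoxycarbonyloxy member has the methoxycarbonyloxy group there, attached through oxygen, which gives a methyl carbonate. The (methoxycarbonyl)methyl member has the (methoxycarbonyl)methyl group there, attached through carbon: a second methylene, then a methyl ester. The changed group therefore stands on the atom next to C1, on neither of the carbons that gain a bond.

Each product is a five-membered ring of three nitrogens and two carbons. Around it the atoms run N5, N3, N2, C1, C4; the ethyl group stays on N5, the side chain stays on C1, and C4 keeps its hydrogen.

Each structure is the one optimised at B3LYP-D3(BJ)/def2-SVP, whatever the level of its energy; either member's barrier starts from the separated molecules; no lower barrier is named where the two lie within 1.0 kcal/mol; the numbers compared are electronic energies in the gas phase.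

At B3LYP-D3(BJ)/def2-SVP one finds a barrier of 11.6 kcal/mol for the methoxycarbonyloxy member and of 12.8 kcal/mol for the (methoxycarbonyl)methyl member; the methoxycarbonyloxy member's is the lower by 1.2 kcal/mol.

At ωB97M-V/def2-TZVP, the methoxycarbonyloxy member has a barrier of 17.0 kcal/mol and the (methoxycarbonyl)methyl member one of 19.4 kcal/mol: the methoxycarbonyloxy member has the lower barrier, by 2.4 kcal/mol.

From B3LYP-D3(BJ)/def2-SVP to ωB97M-V/def2-TZVP the methoxycarbonyloxy member's barrier moves by +5.4 kcal/mol and the (methoxycarbonyl)methyl member's by +6.6 kcal/mol; the gap between the two, counted as the (methoxycarbonyl)methyl member's barrier less the methoxycarbonyloxy member's, changes from +1.2 kcal/mol to +2.4 kcal/mol, by 1.2 kcal/mol.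

Taking the counted pairs of the class together, 510 pairs of 385 reactions, barriers move by 6.0 kcal/mol in the median, gaps by 0.3 kcal/mol, each taken without its sign; in eight of ten pairs the gap moves by 0.7 kcal/mol at most; counted over the 267 pairs whose gap is called at B3LYP-D3(BJ)/def2-SVP: the same order at ωB97M-V/def2-TZVP in 231, the other order in 1, too close to call in 35; the count takes in this pair too.

As for a further pair of this class, what the gap is at B3LYP-D3(BJ)/def2-SVP serves as the estimate at ωB97M-V/def2-TZVP, and eight of ten stay within 0.7 kcal/mol of that; the barriers themselves move at least twice as far: 6.0 kcal/mol in the median against 0.3 kcal/mol; these numbers are on the change of level alone, not on how true either level is.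

Worked on this pair: a move of 1.2 kcal/mol, beyond the allowance of 0.7 kcal/mol; the methoxycarbonyloxy member has the lower barrier at B3LYP-D3(BJ)/def2-SVP and at ωB97M-V/def2-TZVP alike: the order holds.

How often such an estimate holds was counted on some computed cases of the class; for further cases it may hold less often.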